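Which bonds have to be made and broken when these two molecules react: `C/[N:5]=[N+:7](\C)[N-:1]C(=O)C(F)(F)F.CC(C)[C:4]#[CH:9]>>CC(C)[C:4]1=[CH:9][N:5](C)[N:7](C)[N:1]1C(=O)C(F)(F)F`?

As drawn, from left to right, this step is a 1,3-dipolar cycloaddition of an azimine to an alkyne.

Let us take the bonds one at a time. Two bonds form, N5-C9 and N1-C4, and no bond is drawn as breaking. N5-C9 joins one end of the azimine to the terminal carbon of the alkyne, and N1-C4 joins the opposite end of the azimine to the internal alkyne carbon.

Now look at what sits on those atoms. The azimine is a chain of three nitrogens. N5 carries a methyl group and is drawn with a double bond to N7. N7, the middle atom, carries a second methyl group and the formal positive charge. N1 carries the formal negative charge and a trifluoroacetyl group, attached through its carbonyl carbon. In the alkyne, C4 carries an isopropyl group and C9 carries a hydrogen.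

Next, compare the two sides of the drawing. N5-N7 drops to a single bond. C4-C9 is drawn triple in the alkyne and double in the product. The formal charges on N7 and N1 are absent from the product as drawn. The three nitrogens and the two alkyne carbons now make up a five-membered ring, in the sequence C4, C9, N5, N7, N1.

All barriers rest on electronic energies from B3LYP-D3(BJ)/def2-SVP; the structures are the gas-phase ones throughout, and a solvent model is laid on them in single-point calculations; barriers are heights above the separated molecules.

This step has a barrier of 4.4 kcal/mol in the gas phase and one of 10.2 kcal/mol in a conductor-like polarizable continuum model of acetonitrile; the shift with the change of medium is +5.8 kcal/mol.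

With 406 steps of this class counted, this change of medium moves the barrier by +3.6 kcal/mol in the median; +1.4 kcal/mol to +5.9 kcal/mol covers eight of ten steps; this step, itself counted, lies within that span.

With a further step of the class in view, the barrier in the conductor-like model of acetonitrile is estimated as the one in the gas phase plus 3.6 kcal/mol, in most cases within 2.3 kcal/mol (so far does the span reach from its median); the margin speaks of the shift alone and leaves open whether the continuum model is right; the margin of this class is larger than half of its median shift (2.3 kcal/mol against 3.6 kcal/mol): in eight of ten counted steps the barrier shifts the same way, by +1.4 kcal/mol at one end and +5.9 kcal/mol at the other.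

For the step at hand, 4.4 kcal/mol plus 3.6 kcal/mol gives 8.0 kcal/mol; in the conductor-like model of acetonitrile the calculation finds 10.2 kcal/mol, and that leaves 2.2 kcal/mol, inside the margin; had nothing been added, 5.8 kcal/mol would lie between the two.

How often such an estimate holds was counted on some computed cases of the class; for further cases it may hold less often.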